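A ring of six reacting atoms stands at the saddle point of this step, `C[C:2](=[O:9])[C:4]1(C)[NH:1][CH:5]1C>>C/[C:2]([OH:9])=[C:4](C)/[N:1]=[CH:5]/C`. Going round that ring one meets H1, N1, C5, C4, C2 and O9.

Now the drawn starting material. It holds a three-membered ring of N1, C4 and C5. N1 carries H1, and C5 carries a methyl group and a hydrogen. C4 carries a methyl group and also C2, which has a methyl group of its own and a double bond to O9. In the drawn product the small ring is gone and an open chain remains. C4-C5 breaks, and that opens the ring. The hydrogen H1 moves from nitrogen to oxygen: N1-H1 breaks and O9-H1 forms. C5-N1 rises to a double bond, C2-C4 rises to a double bond, and C2-O9 drops to a single bond.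

Anyone planning to make or keep this molecule has three plain questions. How high is the saddle point above the starting structure? What is the overall change worth? How far do these numbers differ from one level of theory to another?

The saddle point and the minima on both sides were optimised at B3LYP-D3(BJ)/def2-SVP in gas phase, and each other level here is a single point on those structures. Barriers are counted from the minimum at the reactant end of the path; unless something else is named they are given in electronic energy, in the gas phase, at B3LYP-D3(BJ)/def2-SVP. The ring opening with its hydrogen transfer costs a barrier of 51.6 kcal/mol in electronic energy above the minimum at the reactant end of the path at B3LYP-D3(BJ)/def2-SVP in the gas phase. The overall change comes to a reaction energy of -8.3 kcal/mol in electronic energy between the minima at the two ends of the path at B3LYP-D3(BJ)/def2-SVP in the gas phase.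

Take B3LYP/def2-SVP next. The step then shows a barrier of 51.1 kcal/mol in electronic energy above the minimum at the reactant end of the path at B3LYP/def2-SVP//B3LYP-D3(BJ)/def2-SVP in the gas phase. For the overall change there is a reaction energy of -9.4 kcal/mol in electronic energy between the minima at the two ends of the path at B3LYP/def2-SVP//B3LYP-D3(BJ)/def2-SVP in the gas phase. Going from B3LYP-D3(BJ)/def2-SVP to B3LYP/def2-SVP//B3LYP-D3(BJ)/def2-SVP, in electronic energy in the gas phase, moves the barrier, counted from the minimum at the reactant end of the path, by 0.4 kcal/mol, which counts as about the same.

Then comes M06-2X/def2-TZVP, again as a single point on those structures. Here the step shows a barrier of 54.8 kcal/mol in electronic energy above the minimum at the reactant end of the path at M06-2X/def2-TZVP//B3LYP-D3(BJ)/def2-SVP in the gas phase. The overall change stands at a reaction energy of -2.9 kcal/mol in electronic energy between the minima at the two ends of the path at M06-2X/def2-TZVP//B3LYP-D3(BJ)/def2-SVP in the gas phase. Going from B3LYP-D3(BJ)/def2-SVP to M06-2X/def2-TZVP//B3LYP-D3(BJ)/def2-SVP, in electronic energy in the gas phase, raises the barrier, counted from the minimum at the reactant end of the path, by 3.2 kcal/mol.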